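How high is the barrier for this step, and where does the step finish? The step as drawn: `CCOC(=O)C1=Cc2ccccc2O[C@]1(OC[c:7]1onc(-c2ccc3ccccc3c2)[cH:6]1)C(F)(F)F.F[C:5](F)F>>CCOC(=O)C1=Cc2ccccc2O[C@]1(OC[C:7]1ON=C(c2ccc3ccccc3c2)[C@@H:6]1[C:5](F)(F)F)C(F)(F)F`. What happens here is an attack of a small carbon radical on a carbon of a five-membered aromatic ring.

Reading the structures. The ring under attack has five members: C7, C6, a carbon carrying the naphthyl group, a nitrogen and an oxygen. C6 carries one hydrogen. C7 carries the ring oxygen and the methylene group of the side chain. C5 is the carbon of the trifluoromethyl radical, with its three fluorines. One bond forms, C6-C5, and none breaks. C7-C6 becomes a single bond. In the product, C6 holds its hydrogen and the new trifluoromethyl group, and C7 is the radical carbon, with three neighbours: the ring oxygen, C6 and the methylene group.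

Open questions. How long is C6-C5 at the saddle? Does C7-C6 there look like the bond in the substrate or the bond in the product?

The transition state has C6-C5 measuring 2.19 Å at the transition state, beside C7-C6 measuring 1.38 Å at the transition state. The substrate has C7-C6 measuring 1.35 Å at the start of the path. The counterparts on the other side are C6-C5 measuring 1.53 Å at the product end of the path and C7-C6 measuring 1.48 Å at the product end of the path.

For the energies, gas-phase electronic energy is meant, counted from the isolated molecules. Energies and coordinates were taken from OrbMol v2, which is a neural network potential.

How high is the climb, then? The computation finds a 3.5 kcal/mol barrier. The step closes with a reaction energy of -22.4 kcal/mol between the isolated, relaxed molecules of both sides. The path was traced from a single starting conformer. The potential approximates ωB97M-V in def2-TZVPD. A shift fitted to DFT on like steps raised the energy of the separated reactants by four tenths of a kcal/mol.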